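`CC(C)(c1cccc(Cl)c1)[C:5]#[CH:2].C[S:7][OH:4]>>CC(C)(c1cccc(Cl)c1)[C:5](=[CH2:2])[S@@:7](C)=[O:4]`

`CC(=O)OCC(C)(C)[C:5]#[CH:2].C[S:7][OH:4]>>CC(=O)OCC(C)(C)[C:5](=[CH2:2])[S@@:7](C)=[O:4]`

Taken from left to right as drawn, each of the two reactions is a syn addition of a sulfenic acid to an alkyne over five centres, giving the vinyl sulfoxide.

Both the 3-chlorophenyl member and the acetoxymethyl member start from the same sulfenic acid on the left-hand side: S7 carries a methyl group and O4, and O4 carries H4. Beside it stands a terminal alkyne in each case, with one hydrogen on C2 and with C5 bonded to a carbon that bears two methyl groups. The right-hand side of each reaction is a single molecule, a vinyl sulfoxide, in which C5 carries S7 and C2 is a methylene end.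

Comparing the two sides as drawn, the right-hand side has two bonds that the left-hand side lacks: C2-H4 forms and C5-S7 forms. One bond is gone: O4-H4 breaks. C2-C5 is drawn as a triple bond on the left-hand side and as a double bond on the right-hand side. The sulfur-oxygen bond is drawn single on the left-hand side and double on the right-hand side.

One group separates the two reactions. In the 3-chlorophenyl member, the carbon next to C5 bears a 3-chlorophenyl ring alongside its two methyl groups; in the acetoxymethyl member, that carbon bears an acetoxymethyl group instead. On both sides of each reaction, this group stands on that neighbouring carbon, one atom away from C5, and on none of the atoms whose bonds change.

The four reaction energies are electronic energies, computed at B3LYP-D3(BJ)/def2-SVP; both reaction energies are defined alike: the difference between the separate, relaxed molecules of the two sides, with the left-hand side subtracted; lower means further towards the negative; at 1.0 kcal/mol or less apart, two reaction energies are too close to call; reactants and products keep their gas-phase structures, and the solvent model is applied to these in a single-point calculation.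

For the reaction energy in the gas phase the calculation returns -27.6 kcal/mol for the 3-chlorophenyl member and -27.5 kcal/mol for the acetoxymethyl member; neither is named as the lower, since 0.1 kcal/mol is too close to call.

In a conductor-like polarizable continuum model of acetonitrile the reaction energy of the 3-chlorophenyl member is -26.9 kcal/mol and that of the acetoxymethyl member -25.8 kcal/mol: a difference of 1.1 kcal/mol, and the 3-chlorophenyl member lies lower.

On paper, the acetoxymethyl member's reaction forwards and the 3-chlorophenyl member's backwards add up to an exchange, whose energy is the acetoxymethyl member's reaction energy less the 3-chlorophenyl member's.

On going from the gas phase to the conductor-like model of acetonitrile the reaction energy of the 3-chlorophenyl member shifts by +0.7 kcal/mol, the one of the acetoxymethyl member by +1.7 kcal/mol; that takes the difference from +0.1 kcal/mol to +1.1 kcal/mol: a change of 1.0 kcal/mol.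

In this class, where 217 pairs of 172 reactions are counted, the median shift of a reaction energy is 0.7 kcal/mol in size, the median change of a difference 0.5 kcal/mol; eight in ten differences change by 0.9 kcal/mol or less; a lower member can be named in the gas phase in 144 pairs: in the conductor-like model of acetonitrile the same member is lower in 133, the other in none, and the call is too close in 11; the pairs counted for the class include this pair.

If a pair is a new one of this class, take the difference as it stands in the gas phase and use that value in the conductor-like model of acetonitrile: eight pairs out of ten stay within 0.9 kcal/mol; the lower member stays the lower in 133 of 144 pairs that can be ranked; single reaction energies are shifted more, but less than twice as much: 0.7 kcal/mol against 0.5 kcal/mol in the median; agreement between the two settings is counted; the accuracy of the continuum model is a separate matter.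

For this pair the rule is off by 1.0 kcal/mol, a miss outside the 0.9 kcal/mol that covers eight pairs in ten; and a ranking is possible in the conductor-like model of acetonitrile (the 3-chlorophenyl member lower) but not in the gas phase.

How often such an estimate holds was counted on some computed cases of the class; for further cases it may hold less often.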